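Look first at what sits on the reacting atoms. The diene `[CH2:5]=[CH:1]/[CH:4]=[CH:6]/Cl` carries a chlorine on C6, while its other end, C5, is a plain methylene. The alkene partner `O=C/[CH:2]=[CH:8]/C(F)(F)F` has the aldehyde group on C2 and the trifluoromethyl group on C8. What has to happen? C5-C2 forms and C6-C8 forms, so a six-membered carbon ring closes. C1-C4 rises to a double bond. C5-C1, C4-C6 and C2-C8 each drop to a single bond. At the transition state the reacting atoms form a ring of six atoms, endo, with the diene s-cis.

What would you expect from the structures alone? The forecaster reasoned that the aldehyde and the trifluoromethyl group both pull electron density out of the alkene, and that this should make it a good partner for the diene. The forecaster thought the chlorine would do little to help the diene. It reasoned that the barrier should therefore come out moderately below that of an unactivated pair. The forecaster expected the reaction energy to be strongly negative, since two pi bonds would be traded for two sigma bonds.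

Now you need a convention: barriers are counted from the separated molecules; unless something else is named they are given in electronic energy, in the gas phase, at ωB97M-V/def2-TZVP//B3LYP-D3(BJ)/def2-SVP. For this saddle point the calculation gives a barrier of 16.3 kcal/mol in electronic energy above the separated molecules at ωB97M-V/def2-TZVP//B3LYP-D3(BJ)/def2-SVP in the gas phase. On the height of the climb, the blind forecast of 18.0 kcal/mol for the barrier in electronic energy above the separated molecules at ωB97M-V/def2-TZVP//B3LYP-D3(BJ)/def2-SVP in the gas phase lies 1.7 kcal/mol over the calculated value and counts as a hit. The product side comes out with a -46.3 kcal/mol reaction energy in electronic energy between the separate, relaxed molecules of the two sides at ωB97M-V/def2-TZVP//B3LYP-D3(BJ)/def2-SVP in the gas phase. The blind forecast of -38.0 kcal/mol for the reaction energy in electronic energy between the separate, relaxed molecules of the two sides at ωB97M-V/def2-TZVP//B3LYP-D3(BJ)/def2-SVP in the gas phase lies 8.3 kcal/mol over the calculated value.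

Is that the only number you can call the barrier? Walk through the kinds of energy with me. Zero-point energy is the vibrational energy that a molecule keeps even in its lowest vibrational state. With it included you find a barrier of 18.1 kcal/mol in electronic energy with zero-point energy above the separated molecules at ωB97M-V/def2-TZVP//B3LYP-D3(BJ)/def2-SVP in the gas phase. Next comes a barrier of 17.2 kcal/mol in enthalpy above the separated molecules at ωB97M-V/def2-TZVP//B3LYP-D3(BJ)/def2-SVP in the gas phase. Then the free energy: going from electronic energy to free energy (harmonic, 1 atm) at B3LYP-D3(BJ)/def2-SVP in the gas phase raises the barrier, counted from the separated molecules, by 15.8 kcal/mol. With the other treatment of the low modes and the other standard state, the same saddle point shows a barrier of 30.8 kcal/mol in free energy (low modes after Grimme, 1 M) above the separated molecules at ωB97M-V/def2-TZVP//B3LYP-D3(BJ)/def2-SVP in the gas phase.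

And from where do you count? The two partners form a complex on their way in, and from that zero the calculation finds a barrier of 18.1 kcal/mol in electronic energy above the complex of the two partners at ωB97M-V/def2-TZVP//B3LYP-D3(BJ)/def2-SVP in the gas phase.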